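`N[c:2]1[cH:6]o[c:4](=O)[nH:5]1`

Let us draw the ring in which the bonds change. At the saddle point the reacting atoms C2, C6, C4 and N5 close a ring of four atoms, and every bond we care about lies on its edge.

We start from `N[c:2]1[cH:6]o[c:4](=O)[nH:5]1`, a ring of five atoms as drawn. N5 carries a hydrogen and is bonded to both C2 and C4. C2 bears the amino group. C4 is the carbonyl carbon, and the ring oxygen links it to C6. On the other side of the arrow stands `[H]/[N:5]=[C:2](\N)[C@@H:6]1O[C:4]1=O`. Reading one structure against the other, N5-C4 breaks and C4-C6 forms, so C6, the oxygen and C4 now make a ring of three atoms as drawn. N5-C2 rises to a double bond, and C2-C6 drops to a single bond. The carbonyl carbon has moved from nitrogen to carbon, while N5 stays on C2 and keeps its hydrogen.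

The saddle point and the minima on both sides of it were optimised at B3LYP-D3(BJ)/def2-SVP in the gas phase. The other three levels are single points on those same structures. What do we want to know? How high is the climb to the saddle point, and how does that number respond when we exchange the level and keep the structures?

We need a convention on the board at this point: energies are given in electronic energy at B3LYP-D3(BJ)/def2-SVP in the gas phase, unless something else is named, and a barrier is counted from the minimum at the reactant end of the path.

We take the shifts ahead of the absolute values, each counted from the level of the geometries. We begin by taking away the dispersion correction and keeping the basis set: going from B3LYP-D3(BJ)/def2-SVP to B3LYP/def2-SVP//B3LYP-D3(BJ)/def2-SVP, in electronic energy in the gas phase, moves the barrier, counted from the minimum at the reactant end of the path, by 0.5 kcal/mol, which counts as about the same. Next on the board is the level with the triple-zeta basis set, where going from B3LYP-D3(BJ)/def2-SVP to M06-2X/def2-TZVP//B3LYP-D3(BJ)/def2-SVP, in electronic energy in the gas phase, moves the barrier, counted from the minimum at the reactant end of the path, by 0.2 kcal/mol, which counts as about the same. For the remaining level, again in that basis set, going from B3LYP-D3(BJ)/def2-SVP to ωB97M-V/def2-TZVP//B3LYP-D3(BJ)/def2-SVP, in electronic energy in the gas phase, lowers the barrier, counted from the minimum at the reactant end of the path, by 1.4 kcal/mol.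

Now the heights themselves, in the same order. The calculation finds a 69.8 kcal/mol barrier in electronic energy above the minimum at the reactant end of the path at B3LYP-D3(BJ)/def2-SVP in the gas phase. The second entry is a 69.3 kcal/mol barrier in electronic energy above the minimum at the reactant end of the path at B3LYP/def2-SVP//B3LYP-D3(BJ)/def2-SVP in the gas phase. Next we write down a 69.6 kcal/mol barrier in electronic energy above the minimum at the reactant end of the path at M06-2X/def2-TZVP//B3LYP-D3(BJ)/def2-SVP in the gas phase. The fourth entry in the column is a 68.4 kcal/mol barrier in electronic energy above the minimum at the reactant end of the path at ωB97M-V/def2-TZVP//B3LYP-D3(BJ)/def2-SVP in the gas phase.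

Where does the product minimum lie against the reactant minimum? We go down the column once again. The top line on the board holds a reaction energy in electronic energy between the minima at the two ends of the path at B3LYP-D3(BJ)/def2-SVP in the gas phase that comes to 37.1 kcal/mol. Below it there is a reaction energy in electronic energy between the minima at the two ends of the path at B3LYP/def2-SVP//B3LYP-D3(BJ)/def2-SVP in the gas phase that comes to 36.7 kcal/mol. The third line on the board holds a reaction energy in electronic energy between the minima at the two ends of the path at M06-2X/def2-TZVP//B3LYP-D3(BJ)/def2-SVP in the gas phase that comes to 35.5 kcal/mol. The fourth line holds a reaction energy in electronic energy between the minima at the two ends of the path at ωB97M-V/def2-TZVP//B3LYP-D3(BJ)/def2-SVP in the gas phase that comes to 34.6 kcal/mol.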